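`CO[C:5]1=[CH:4][CH:7]=[CH:1]C1.C[CH:8]=[O:3]`

The bonds to be made are C5-C8 and C1-O3, in this reaction: `CO[C:5]1=[CH:4][CH:7]=[CH:1]C1.C[CH:8]=[O:3]>>CO[C@:5]12C[C@H:1]([CH:7]=[CH:4]1)[O:3][C@@H:8]2C`. As drawn, from left to right, this step is a hetero-Diels-Alder reaction of a diene with a heterodienophile. The diene `CO[C:5]1=[CH:4][CH:7]=[CH:1]C1` is a five-membered carbon ring. C5-C4 and C7-C1 are its two double bonds, C4-C7 is the single bond between them, and a ring methylene group links C1 to C5. A methoxy group sits on C5, the one diene end without hydrogen, while C1, the other diene end, bears one hydrogen. The heterodienophile `C[CH:8]=[O:3]` is acetaldehyde, with C8-O3 as its carbonyl double bond and a methyl group and one hydrogen on C8. C5-C8 forms between the methoxy-bearing diene end and the carbonyl carbon, and C1-O3 forms between the other diene end and the carbonyl oxygen. C5-C4, C7-C1 and C8-O3 each drop to a single bond, and C4-C7 rises to a double bond. The product `CO[C@@:5]12[CH:4]=[CH:7][C@@H:1](C1)[O:3][C@@H:8]2C` is bicyclic, with C5 now bearing C8 beside its methoxy group, and C1 bearing O3 beside its hydrogen. At the saddle point the reacting atoms form a ring of six atoms, and the arrangement is endo, with the methyl group on C8 as reference group. The two barriers are taken from the separated molecules; one level serves throughout, B3LYP-D3(BJ)/def2-SVP, for geometries and harmonic frequencies too; free energies are for ideal gases at 1 atm each, 298.15 K; in this class two molecules meet at the saddle point. From electronic to Gibbs free energy a barrier adds three changes: zero-point energy, thermal enthalpy, and entropy times minus the temperature. A correction of +15.5 kcal/mol leads from this step's barrier of 20.9 kcal/mol in electronic energy to 36.4 kcal/mol in free energy. By itself the entropy term is +14.3 kcal/mol: two molecules that moved freely are one unit at the saddle point, and that motion is now vibration. 630 of this class's steps give a median correction of +15.1 kcal/mol; their middle four fifths span +14.2 kcal/mol to +15.9 kcal/mol; the step told here lies inside that range. With only the electronic barrier of a further step in hand: add 15.1 kcal/mol, keep 0.9 kcal/mol as margin; at least four of five counted steps lay inside. The rule's answer for this step is 36.0 kcal/mol, the calculated barrier 36.4 kcal/mol; they part by 0.4 kcal/mol: inside the margin.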